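What does "the barrier" mean for this step, and how high is it?

Start with the drawing, since it already tells you a lot: `[N-:7]=[N+:2]=[O:9].CN(C)C(=O)[C:4]1=[CH:6]CCC1>>CN(C)C(=O)[C@:4]12CCC[C@H:6]1[O:9][N:2]=[N:7]2`. The alkene is a ring of five carbon atoms. The dimethylamide group sits on C4, and C4 is double-bonded to C6, which carries one hydrogen. On the other partner, N7 is one end of the chain, N2 is the centre and O9 is the other end. Two bonds form, O9-C6 and N7-C4. C6-C4 drops to a single bond, and so does O9-N2. The reacting atoms form a ring of five atoms at the transition state.

As drawn, from left to right, this step is a 1,3-dipolar cycloaddition of nitrous oxide to an alkene.

Now think as someone would who has only the structures. The forecaster reasoned that nitrous oxide would be a reluctant partner, since bending it toward the ring would cost a good deal of energy. It reasoned that the carbonyl on C4 would help somewhat through conjugation. The forecaster judged that C4 would be harder to reach as it became quaternary. The forecaster concluded that the carbonyl would moderate the barrier only slightly. The forecaster reasoned that two new sigma bonds would pay for the lost carbon-carbon pi bond. It expected the weak nitrogen-oxygen bond of the product to limit the energy released.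

Before any number, fix the convention: the setting, unless another is named: electronic energy, ωB97M-V/def2-TZVP//B3LYP-D3(BJ)/def2-SVP, the gas phase, with a barrier measured from the separated molecules. The calculation arrives at a barrier of 27.4 kcal/mol above the separated molecules, in electronic energy at ωB97M-V/def2-TZVP//B3LYP-D3(BJ)/def2-SVP in the gas phase. The blind forecast of 28.0 kcal/mol for the barrier in electronic energy above the separated molecules at ωB97M-V/def2-TZVP//B3LYP-D3(BJ)/def2-SVP in the gas phase came out 0.6 kcal/mol too high, which counts as a hit.

Now ask where the count starts. The two partners also form a complex, and that minimum at the reactant end of the path is a starting point of its own. From there the saddle point stands at a barrier of 29.0 kcal/mol above the complex of the two partners, in electronic energy at ωB97M-V/def2-TZVP//B3LYP-D3(BJ)/def2-SVP in the gas phase. Counted from the complex of the two partners the barrier in electronic energy at B3LYP-D3(BJ)/def2-SVP in the gas phase is 2.7 kcal/mol higher than counted from the separated molecules. One caution: in a basis of this size each partner borrows the other's basis functions once the two are close, which lowers the complex and the transition state by a few kcal/mol against the separated molecules (basis-set superposition).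

Next, keep the structures and change the method. One set of structures, the saddle point and the minima on both sides as optimised at B3LYP-D3(BJ)/def2-SVP, gives a barrier in electronic energy above the separated molecules in the gas phase of 21.7 kcal/mol at B3LYP-D3(BJ)/def2-SVP, 27.4 kcal/mol at B3LYP/6-31G(d), 26.2 kcal/mol at M06-2X/6-311+G(d,p), 30.4 kcal/mol at M06-2X/def2-TZVP and 27.4 kcal/mol at ωB97M-V/def2-TZVP. Now compare each method with the level of the geometry. In electronic energy in the gas phase, the change from B3LYP-D3(BJ)/def2-SVP to B3LYP/6-31G(d)//B3LYP-D3(BJ)/def2-SVP raises the barrier, counted from the separated molecules, by 5.7 kcal/mol. In electronic energy in the gas phase, the change from B3LYP-D3(BJ)/def2-SVP to M06-2X/6-311+G(d,p)//B3LYP-D3(BJ)/def2-SVP raises the barrier, counted from the separated molecules, by 4.5 kcal/mol. In electronic energy in the gas phase, the change from B3LYP-D3(BJ)/def2-SVP to M06-2X/def2-TZVP//B3LYP-D3(BJ)/def2-SVP raises the barrier, counted from the separated molecules, by 8.7 kcal/mol.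

One last change concerns the surroundings of the molecules. At B3LYP-D3(BJ)/def2-SVP, in electronic energy, a conductor-like polarizable continuum model of acetonitrile in place of the gas phase raises the barrier, counted from the separated molecules, by 1.4 kcal/mol, and at B3LYP-D3(BJ)/def2-SVP, in electronic energy, the SMD (solvation model based on density) continuum model of acetonitrile in place of the gas phase moves the barrier, counted from the separated molecules, by 0.0 kcal/mol: the two values count as about the same. A second pair of models comes next. At B3LYP-D3(BJ)/def2-SVP, in electronic energy, a conductor-like polarizable continuum model of toluene in place of the gas phase moves the barrier, counted from the separated molecules, by 0.7 kcal/mol: the two values count as about the same, and at B3LYP-D3(BJ)/def2-SVP, in electronic energy, the SMD (solvation model based on density) continuum model of toluene in place of the gas phase moves the barrier, counted from the separated molecules, by 0.1 kcal/mol: the two values count as about the same.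

That leaves the place where the step leads, the fused product. The path delivers a reaction energy of -14.3 kcal/mol between the minima at the two ends of the path, in electronic energy at ωB97M-V/def2-TZVP//B3LYP-D3(BJ)/def2-SVP in the gas phase. The calculation also gives a reaction energy of -9.4 kcal/mol between the minima at the two ends of the path, in electronic energy at B3LYP-D3(BJ)/def2-SVP in the gas phase. It adds a reaction energy of -15.9 kcal/mol between the separate, relaxed molecules of the two sides, in electronic energy at ωB97M-V/def2-TZVP//B3LYP-D3(BJ)/def2-SVP in the gas phase. The blind forecast of -17.0 kcal/mol for the reaction energy in electronic energy between the separate, relaxed molecules of the two sides at ωB97M-V/def2-TZVP//B3LYP-D3(BJ)/def2-SVP in the gas phase came out 1.1 kcal/mol too low, which counts as a hit.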